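Student: Given `[CH:6]#[CH:8].C1CO[BH:4]O1>>C1CO[B:4]([CH:6]=[CH2:8])O1`, which bonds have to change, how far is the barrier of this step corrected, and what margin do I keep for a further step of its class?

Tutor: C6-B4 and C8-H4 have to form, and B4-H4 has to break. The step drawn here, read from left to right, is a hydroboration of an alkyne by a free monomeric borane, boron and hydrogen adding to one side over four centres. The alkyne is ethyne: C6 and C8 are joined by a triple bond, and each carries one hydrogen of its own. The borane is a five-membered ring of B4, two oxygens and two methylene carbons, and B4 is bonded to both oxygens and to H4. In the product, C6-C8 drops to a double bond. B4 bears C6 in place of H4, C6 bears B4 and one hydrogen, and C8 bears the former H4 and its own hydrogen, which makes it a methylene end. Measured from the separated molecules, the two barriers share one level, B3LYP-D3(BJ)/def2-SVP in the gas phase, which also gave geometries and harmonic frequencies; in this class two molecules meet at the saddle point. The energy that vibrations keep at absolute zero, the zero-point energy, differs between starting point and saddle point: that difference is added to the electronic barrier. This step's barrier goes from 33.5 kcal/mol in electronic energy to 33.8 kcal/mol with zero-point energy: by +0.3 kcal/mol. 76 of this class's steps give a median correction of +1.8 kcal/mol; their middle four fifths span +0.1 kcal/mol to +2.2 kcal/mol; the step told here lies inside that range. With 1.8 kcal/mol added, the electronic barrier met the barrier with zero-point energy within 1.7 kcal/mol in at least four of five counted steps; the same serves for a further step of the class. This step's own sum, 35.3 kcal/mol, misses the computed 33.8 kcal/mol by 1.5 kcal/mol: inside the margin.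

How often such an estimate holds was counted on some computed cases of the class; for further cases it may hold less often.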